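Start with what you can read off the drawing. One molecule is `CCc1cccc([C:7]#[N+:3][S-:2])c1`. Its reacting atoms form a chain of three: C7, N3 and S2. What sits on them? C7 carries the ethylphenyl ring, N3 stands in the middle with a formal plus charge, and S2 is the bare end of the chain with a formal minus charge. The ethyl group sits on that ring at the meta position. The other molecule is `Br[C:4]#[CH:8]`, an alkyne with two different ends: C4 carries the bromine and C8 carries a hydrogen.

What can these two do with each other? The chain ends C7 and S2 each need an alkyne carbon, and the alkyne offers two, so there are two ways to close a ring. On the path called substituted carbon at sulfur, C7-C8 forms and S2-C4 forms. That places the bromine-bearing carbon next to sulfur and gives `CCc1cccc(-[c:7]2[cH:8][c:4](Br)[s:2][n:3]2)c1`. On the path called substituted carbon at carbon, C7-C4 forms and S2-C8 forms. That places the bromine-bearing carbon next to the aryl-bearing carbon and gives `CCc1cccc(-c2nscc2Br)c1`. Either way two bonds form, and each product is a five-membered ring holding one sulfur, one nitrogen and three carbons.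

Which way should it go, judged from the structures alone? The forecaster reasoned that the aryl-bearing C7 would pair with the hydrogen-bearing C8. It argued that the soft, long-bonded sulfur end would tolerate the bromine on C4. It thought that the rival pairing would put bromine next to the aryl-bearing carbon and would cost some repulsion. The forecaster expected that the substituted carbon at sulfur path would have the lower barrier.

Now to the barriers. Barriers are counted from the separated molecules; unless something else is named they are given in electronic energy, in the gas phase, at ωB97M-V/def2-TZVP//B3LYP-D3(BJ)/def2-SVP. The blind forecast that the substituted carbon at sulfur path would have the lower barrier does not hold: the barrier in electronic energy above the separated molecules at ωB97M-V/def2-TZVP//B3LYP-D3(BJ)/def2-SVP in the gas phase on the substituted carbon at sulfur path, 11.9 kcal/mol, and that on the substituted carbon at carbon path, 11.0 kcal/mol, are about the same.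

What do you see at the two saddle points? Look at the new bonds of each path. One saddle point has lengths of 2.33 Å for C7-C8 and 2.75 Å for S2-C4 at the transition state of the substituted carbon at sulfur path. The other has lengths of 2.40 Å for C7-C4 and 2.66 Å for S2-C8 at the transition state of the substituted carbon at carbon path.

Side by side, how do the two barriers compare? The barrier in electronic energy above the separated molecules at ωB97M-V/def2-TZVP//B3LYP-D3(BJ)/def2-SVP in the gas phase of the substituted carbon at carbon path and that of the substituted carbon at sulfur path lie 0.9 kcal/mol apart, which counts as about the same. The substituted carbon at carbon path and the substituted carbon at sulfur path lie too close to name a winner.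

Can the structures tell the paths apart? A word on the measures comes in here. Bond orders are Wiberg bond orders in the IAO basis and charges are IAO charges, at B3LYP-D3(BJ)/def2-SVP. How far has each new bond come? At the transition state of the substituted carbon at sulfur path, C7-C8 and S2-C4 are about equally far along, and S2-C8 and C7-C4 are about equally far along at the transition state of the substituted carbon at carbon path. And where do these saddle points stand on the road from the reactants to the products? The transition state is early in both paths.

Now the charges on the alkyne carbons. You find C8 with a charge of -0.26 e at the transition state of the substituted carbon at sulfur path, and beside it C4 with a charge of -0.17 e. The other saddle point has C4 with a charge of -0.23 e at the transition state of the substituted carbon at carbon path, and beside it C8 with a charge of -0.20 e. And the ends of the chain, C7 and S2? The two paths are about the same in the charge on C7 and the charge on S2, all at the transition state.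

Now the two products. The reaction energy in electronic energy between the separate, relaxed molecules of the two sides at ωB97M-V/def2-TZVP//B3LYP-D3(BJ)/def2-SVP in the gas phase on the substituted carbon at sulfur path, -90.0 kcal/mol, and that on the substituted carbon at carbon path, -89.8 kcal/mol, are about the same.

Last, the barriers at the level that produced the geometries. The barrier in electronic energy above the separated molecules at B3LYP-D3(BJ)/def2-SVP in the gas phase on the substituted carbon at sulfur path, 8.0 kcal/mol, and that on the substituted carbon at carbon path, 7.2 kcal/mol, are about the same.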